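Read off the structures as drawn, the one substituent on the four-carbon chain of the diene `Br[C:1]([CH:8]=[CH2:6])=[CH2:4]` is a bromine atom, and it sits on C1, an inner carbon of that chain. C1 is double-bonded to the methylene end C4 and single-bonded to C8, which carries one hydrogen and is double-bonded to the other methylene end, C6. C4 and C6 each carry two hydrogens and no other group, and the carbon that bears the bromine atom is a direct neighbour of C4 and is separated from C6 by C8. The other reactant is the aldehyde `CC(C)[CH:7]=[O:2]`. Its carbonyl carbon, C7, carries one hydrogen and an isopropyl group, and its carbonyl oxygen, O2, carries no further group.

The whole change is written `Br[C:1]([CH:8]=[CH2:6])=[CH2:4].CC(C)[CH:7]=[O:2]>>CC(C)[C@@H:7]1[CH2:6][CH:8]=[C:1](Br)[CH2:4][O:2]1`. Two bonds form between the molecules: C6-C7 forms, joining one methylene end of the diene to the carbonyl carbon, and C4-O2 forms, joining the other methylene end to the carbonyl oxygen. In the same step, C7-O2 drops to a single bond, C6-C8 drops to a single bond, C1-C4 drops to a single bond, and C8-C1 rises to a double bond. At the transition state the reacting atoms form a ring of six atoms, and its shape is endo.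

The product `CC(C)[C@@H:7]1[CH2:6][CH:8]=[C:1](Br)[CH2:4][O:2]1` has a ring of six atoms, five carbons and one oxygen. O2 is the ring oxygen, bonded to C4 and C7. C7 keeps the isopropyl group and its hydrogen, and it is drawn as a stereocentre with one configuration. C6 is a methylene group between C7 and C8, C4 is a methylene group between C1 and O2, and the bromine atom stays on C1, now a ring carbon of the alkene.

30 reactions that we have computed ourselves make up a card of this reaction's class: each, as drawn, a hetero-Diels-Alder reaction of a diene with a heterodienophile, each with a path that joins its two ends; all of them pair a 2-substituted open-chain diene with an aliphatic aldehyde. A barrier counts from the separated molecules; all energies are electronic, at ωB97M-V/def2-TZVP//B3LYP-D3(BJ)/def2-SVP in the gas phase. From 19.1 kcal/mol to 29.4 kcal/mol run the middle eight tenths of the card's barriers; the median of all is 27.0 kcal/mol. Tried on its own members, each left out in turn, the median of the others misses the calculated barrier by 2.6 kcal/mol on the mean; 60% of these estimates lie within two kcal/mol. Left out in its turn, this reaction is given 27.0 kcal/mol. The calculation gives a barrier of 27.0 kcal/mol. Among the card's barriers this one lies inside the span that holds eight of ten. The estimate came out exactly right, to the tenth; the card's mean error is 2.6 kcal/mol. At the saddle point, C6-C7 measures 2.03 Å to 2.10 Å in eight of ten of the card's reactions, 2.06 Å by the card's estimate and 2.06 Å in the calculation; C4-O2 measures 1.95 Å to 2.04 Å in eight of ten of the card's reactions, 2.00 Å by the card's estimate and 1.99 Å in the calculation. Judged by how far the bond changes have come, the transition state is central.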